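Question: starting from `CC(=O)[CH:3]=[N+:9]=[N-:6]` and `CO/[CH:1]=[CH:5]/C` and ending at `CO[C@@H:1]1[C@H:3](C(C)=O)[N:9]=[N:6][C@H:5]1C`, which bonds are new, which are gone, and what sits at the atoms that change?

In the diazo molecule, C3 carries an acetyl group and one hydrogen and is bonded to N9, the central nitrogen, with N6 at the end of the chain; N9 has a formal positive charge and N6 a formal negative charge. In the alkene, C1 carries a methoxy group and one hydrogen, and C5 carries a methyl group and one hydrogen.

The step drawn here, read from left to right, is a 1,3-dipolar cycloaddition of a diazo compound to an alkene.

On the product side, two bonds are new: C3-C1 forms between the carbon bearing the acetyl group and the carbon bearing the methoxy group, and N6-C5 forms between the end nitrogen and the carbon bearing the methyl group. C3-N9 drops to a single bond. C1-C5 drops to a single bond. The product is a ring of five atoms, C1, C3, N9, N6 and C5, with N9 and N6 joined by a double bond and with neither formal charge left. Its configuration is drawn at C1, C3 and C5.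

Reaction energies are differences between the separate, relaxed molecules of the two sides; all energies are electronic energies in the gas phase; one set of geometries, optimised at B3LYP-D3(BJ)/def2-SVP, serves both levels. For this step the calculation gives a reaction energy of -22.5 kcal/mol at B3LYP-D3(BJ)/def2-SVP and of -29.5 kcal/mol at ωB97M-V/def2-TZVP: the reaction energy shifts by -7.0 kcal/mol. Among the 719 steps counted for this class, the median shift is -5.9 kcal/mol, with eight of ten between -7.4 kcal/mol and -4.4 kcal/mol; among those counted, this step lies inside that span. Given a further step of the class, take 5.9 kcal/mol off the value at B3LYP-D3(BJ)/def2-SVP, and the result estimates its reaction energy at ωB97M-V/def2-TZVP, give or take 1.5 kcal/mol (how far the span above reaches from its median); the margin tells how well the one level can stand in for the other in this class, not how accurate either is. For this step the rule yields -22.5 kcal/mol less 5.9 kcal/mol, that is -28.4 kcal/mol; the value computed at ωB97M-V/def2-TZVP is -29.5 kcal/mol, a gap of 1.1 kcal/mol, inside the margin.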